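`N[C:5](=O)[O:3]O.C/[CH:1]=[CH:6]/C>>C[C@H:1]([C:5](N)=O)[C@H:6](C)[O:3]O` Of the two carbon atoms of the alkene double bond, the carbonyl carbon and the peroxide oxygen bonded to it, whose charge shifts furthest toward positive on the way to the transition state? As drawn, a carbamoyl hydroperoxide meets an alkene with a methyl group at each end. The bonds C1-C5 and C6-O3 form and C5-O3 breaks, and the reacting atoms make a ring of four at the transition state. In the names used from here on, partner A is `N[C:5](=O)[O:3]O`, which bears O3 and C5, and partner B is `C/[CH:1]=[CH:6]/C`, which bears C1 and C6. In the calculation, at the reactant end of the path the two partners lie side by side in one complex.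

The IAO charges on the labelled atoms, at B3LYP-D3(BJ)/def2-SVP, in e, each at the reactant end of the path, at the transition state and at the product end: C5 0.58, 0.52, 0.45; O3 -0.19, -0.25, -0.25; C6 -0.13, 0.08, 0.11; C1 -0.15, -0.20, -0.15. Among these atoms, the largest shift toward positive charge among the labelled atoms on the way to the transition state is C6's: 0.21 e. C6 is the alkene carbon that ends up bonded to the hydroperoxy group in the product; it bears one methyl group and one hydrogen, and its neighbour is C1. For the alkene counted whole, methyl groups included, partner B as a whole bears a net charge of +0.26 e at the transition state: it has given up that much negative charge to the other partner.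

Bond by bond, the Wiberg order (IAO basis, at B3LYP-D3(BJ)/def2-SVP) at the reactant end of the path, the transition state, the product end: C1-C5 0.00, 0.47, 0.94; C6-O3 0.00, 0.31, 0.95; C5-O3 1.03, 0.63, 0.01; C6-C1 1.91, 1.31, 0.97. C1-C5 joins an alkene carbon to the carbonyl carbon of the amide group, and C6-O3 joins the neighbouring alkene carbon to the inner oxygen of the peroxide: at the transition state C1-C5, which forms, has gone through 50% of its change in bond order, the most among the bonds that form or break, and C6-O3, which forms, through 33%, the least. Over the bonds that form or break (C1-C5, C6-O3 and C5-O3), and not over those that only change their order, the synchronicity at the transition state comes to 0.89; at 1 all of them would have gone through the same share of their change in bond order. The Wiberg orders of an atom's own changing bonds, summed at the reactant end of the path, then at the transition state, then at the product end: C6 (C6-O3 and C6-C1): 1.91, 1.62, 1.92, with its lowest value at the transition state. For this insertion of the alkene into the bond between carbonyl carbon and peroxide oxygen, the calculation gives a barrier in electronic energy above the separated molecules at ωB97M-V/def2-TZVP//B3LYP-D3(BJ)/def2-SVP in the gas phase that comes to 54.7 kcal/mol.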